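`Cl[C:6]#[N+:4][O-:5].CO[C:2]1=[CH:7]CCCC1=O`

Both reactions start from the same partner, `[O-:5][N+:4]#[C:6]Cl`, in which C6 bears the chlorine and O5 stands at the other end, with N4 between them. It adds across the ring alkene of a six-membered ketone. C2 and C7 are the alkene carbons: C2 stands next to the carbonyl carbon, and C7 carries a hydrogen. One member starts from `CO[C:2]1=[CH:7]CCCC1=O`, with a methoxy group on C2; the other starts from `C[C:2]1=[CH:7]CCCC1=O`, with a methyl group on C2. C6-C2 forms and O5-C7 forms, and the reacting atoms C2, C7, O5, N4 and C6 close a ring of five atoms. The group that varies therefore sits directly on an atom that gains a bond.

What should this swap do to the barrier? The forecaster reasoned that the carbonyl would pull density from C7. It reasoned that a methoxy group on C2 would push lone-pair density onto C7 and work against that polarization. The forecaster expected the methoxy group to stabilise the starting alkene and expected that stabilisation to be lost as C2 became saturated. It judged that a methyl group would donate only weakly and would set up no competing polarization. The forecaster expected the methyl member to have the lower barrier and guessed at the size of the gap.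

Energies are given in electronic energy at ωB97M-V/def2-TZVP//B3LYP-D3(BJ)/def2-SVP in the gas phase, unless something else is named, and a barrier is counted from the separated molecules. Concerning the order of the two members, the blind forecast that the methyl member would have the lower barrier holds: the barrier in electronic energy above the separated molecules at ωB97M-V/def2-TZVP//B3LYP-D3(BJ)/def2-SVP in the gas phase for the methyl member, 7.5 kcal/mol, is lower than that for the methoxy member, 9.7 kcal/mol. The blind forecast of 2.0 kcal/mol for the gap by which the methyl member would lie below the other, both barriers taken in electronic energy above the separated molecules at ωB97M-V/def2-TZVP//B3LYP-D3(BJ)/def2-SVP in the gas phase, came out 0.2 kcal/mol too small, which counts as a hit. In the calculation, with the methoxy group on C2, the barrier in electronic energy above the separated molecules at ωB97M-V/def2-TZVP//B3LYP-D3(BJ)/def2-SVP in the gas phase of the methoxy member lies 2.2 kcal/mol above that of the methyl member.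

What do the two transition states look like? By bond order is meant the Wiberg bond order in the IAO basis, by charge the IAO charge, at B3LYP-D3(BJ)/def2-SVP. The transition state is early in both members. The group sits on C2, and the new bond there is C6-C2. The optimised structures have C6-C2 at 2.31 Å at the transition state of the methyl member and C6-C2 at 2.28 Å at the transition state of the methoxy member. At the other alkene carbon, O5-C7 at the transition state of the methyl member, 2.32 Å, is longer than that bond at the transition state of the methoxy member, 2.27 Å. For the member with the methoxy group, at the transition state of the methoxy member, O5-C7 and C6-C2 are about equally far along.

Where does each member end? The reaction energy in electronic energy between the separate, relaxed molecules of the two sides at ωB97M-V/def2-TZVP//B3LYP-D3(BJ)/def2-SVP in the gas phase for the methyl member, -56.2 kcal/mol, is lower than that for the methoxy member, -52.8 kcal/mol.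

That leaves the charges on the reacting atoms. The two members are about the same in the charge on C6 and the charge on O5, all at the transition state. At the carbon that carries the group, the charge on C2 at the transition state of the methoxy member, 0.13 e, is more positive than that at the transition state of the methyl member, -0.06 e. At its alkene neighbour, the charge on C7 at the transition state of the methyl member, -0.07 e, is more positive than that at the transition state of the methoxy member, -0.12 e.

Does the charge on C7 at the transition state go along with the barrier in this pair?

In this pair the lower barrier in electronic energy above the separated molecules at ωB97M-V/def2-TZVP//B3LYP-D3(BJ)/def2-SVP in the gas phase goes with the less negative charge on C7 at the transition state.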